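Which bonds have to be made and broken, by atom label, in `C=C[N:8]=[N+:9]=[N-:5].CCC(=O)[C:2](C)=[CH2:4]>>C=C[N:8]1[N:9]=[N:5][CH2:4][C@@:2]1(C)C(=O)CC`?

As drawn, from left to right, this step is a 1,3-dipolar cycloaddition of an azide to an alkene.

Two bonds form, N8-C2 and N5-C4. No bond breaks as drawn. N8-N9 drops to a single bond, and C2-C4 drops to a single bond.

What are the two molecules on the left? One is vinyl azide, a chain of three nitrogens on a vinyl group. N8 carries the vinyl group, N9 stands in the middle of the chain with a formal positive charge, and N5 stands at its end with a formal negative charge. The other is an enone, with its carbon-carbon double bond between C2 and C4.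

What sits at the two ends of that double bond? C4 is a methylene end with two hydrogens. C2 carries a methyl group and the carbonyl carbon of a propanoyl group.

What stands on the right? One neutral molecule, a triazoline, with a ring of five atoms running N8, N9, N5, C4, C2. The double bond of the ring lies between N9 and N5, and the vinyl group stands on N8. C2 is a stereocentre, drawn as one configuration.

All energies are electronic energies in the gas phase; by reaction energy is meant the difference between the separate, relaxed molecules of the two sides; the geometries come from B3LYP-D3(BJ)/def2-SVP and stay the same at both levels.

From B3LYP-D3(BJ)/def2-SVP to ωB97M-V/def2-TZVP this step's reaction energy goes from -28.5 kcal/mol to -31.6 kcal/mol: the reaction energy shifts by -3.1 kcal/mol.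

In this class, with 636 steps counted, the same change of level shifts the reaction energy by -2.8 kcal/mol in the median, by -3.9 kcal/mol to -1.6 kcal/mol in eight of ten; this step, one of those counted, lies inside that span.

On a further step of the class, its reaction energy at B3LYP-D3(BJ)/def2-SVP less 2.8 kcal/mol stands for the one at ωB97M-V/def2-TZVP, with a margin of 1.2 kcal/mol (how far the span above reaches from its median); it is the shift's spread that the margin measures: how near either level comes to the true value is another matter.

This step by the rule: -28.5 kcal/mol less 2.8 kcal/mol comes to -31.3 kcal/mol; the calculation at ωB97M-V/def2-TZVP has -31.6 kcal/mol, 0.3 kcal/mol away, inside the margin.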